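Read the drawing before anything else: `Oc1c(O)c2Oc3ccc(Br)cc3CCc2[c:4]c1OC[CH:6]=[CH2:9]>>Oc1c2c([c:4]3c(OC[CH:6][CH2:9]3)c1O)CCc1c(ccc(Br)c1)O2`. C4 is the bare radical carbon of the ring that carries the two hydroxyl groups. One neighbour of C4 holds the allyloxy group, and the other neighbour holds a carbon of the two-carbon bridge. The bromine sits on the other benzene ring, away from the reacting atoms. In the allyl group, C6 bears the methylene attached to oxygen, and C9 is the terminal carbon, carrying only hydrogens.

Now the bond changes. C9-C4 forms. C9-C6 becomes a single bond. In the product, C6 is the radical carbon, bonded to C9 and to that methylene. The step is an attack of an aryl radical on an allyl group that makes a six-membered ring.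

For the double bond of the reactant, the calculation returns C9-C6 at 1.32 Å at the reactant end. How far apart are C4 and C9 at the transition state, and how much has C9-C6 stretched? The computed structure has a C9-C4 length of 2.35 Å at the saddle point, beside C9-C6 of length 1.34 Å in the transition state. And once the new ring is closed? The computed geometry has a C9-C4 distance of 1.51 Å at the path's end, beside C9-C6 of length 1.48 Å at the product end.

On to the energies: the scale is gas-phase free energy (298 K and 1 atm, low modes after Grimme), from the starting minimum. OrbMol v2 (a neural network potential) provided both energies and geometries. How high is the climb to the transition state? This step has a barrier of 6.9 kcal/mol. Where does the step finish? The radical shift from C4 to C6 comes with a reaction energy that comes to -38.0 kcal/mol between the minima at either end. A single starting conformer stands behind the barrier. The potential stands in for ωB97M-V with def2-TZVPD.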